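`C[S:5]CC1CCC1.C=C[CH2:9][Cl:7]`

On the left, S5 is a sulfur atom that carries a methyl group and a cyclobutylmethyl group, and C9 is a methylene carbon that carries Cl7 and a vinyl group. The ring of the cyclobutyl group has four carbons. Both partners are neutral as drawn. The step is `C[S:5]CC1CCC1.C=C[CH2:9][Cl:7]>>C=C[CH2:9][S@@+:5](C)CC1CCC1.[Cl-:7]`. Two bonds are involved: S5-C9 forms and C9-Cl7 breaks, so S5 ends with three carbon groups and a formal positive charge, and Cl7 leaves as a chloride anion. The vinyl group and the four-membered ring are drawn the same on both sides. As drawn, from left to right, this step is a bimolecular alkylation of a sulfide by an alkyl halide to a sulfonium salt.

What should these groups do to the step? The forecaster reasoned that the double bond beside C9 should stabilise the transition state. It reasoned that chloride should be a good leaving group and that the polar medium should ease the developing charges. The forecaster concluded that these features should keep the barrier down. The forecaster pictured a single stage through one transition state, with no intermediate. It reasoned that a step making charge from neutral partners should have a late transition state. It thought that C9-Cl7 should change ahead of S5-C9.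

How is the climb to be measured? Barriers are counted from the complex of the two partners; unless something else is named they are given in electronic energy, in a conductor-like polarizable continuum model of acetonitrile, at B3LYP-D3(BJ)/ma-def2-SVP (with p functions on hydrogen); the geometries were optimised in that medium too. Bond orders are Wiberg bond orders in the IAO basis.

The atoms to look at are S5, C9 and Cl7. 3% into the stretch of the path in which the bonds change, the electronic energy at B3LYP-D3(BJ)/ma-def2-SVP (with p functions on hydrogen) in a conductor-like polarizable continuum model of acetonitrile stands at 3.4 kcal/mol above the complex of the two partners; S5-C9 is 3.06 Å long (bond order 0.04), C9-Cl7 is 1.96 Å long (0.83).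

Where on the path does the transition state lie? The transition state lies at 44% of the stretch of the path in which the bonds change. On its position, the blind forecast that the transition state would be late does not hold: the two forming and breaking bonds have made 45% of their change in bond order at the transition state, on average: by that measure (under 40% early, over 60% late) it is central; where it lies on the way, in per cent of the stretch, is another measure.

How high is the climb? The calculation gives a barrier of 20.6 kcal/mol in electronic energy above the complex of the two partners at ωB97M-V/def2-TZVP//B3LYP-D3(BJ)/ma-def2-SVP (with p functions on hydrogen) in a conductor-like polarizable continuum model of acetonitrile. The path itself carries a barrier of 10.3 kcal/mol in electronic energy above the complex of the two partners at B3LYP-D3(BJ)/ma-def2-SVP (with p functions on hydrogen) in a conductor-like polarizable continuum model of acetonitrile. The blind forecast of 23.0 kcal/mol for the barrier in electronic energy above the complex of the two partners at B3LYP-D3(BJ)/ma-def2-SVP (with p functions on hydrogen) in a conductor-like polarizable continuum model of acetonitrile lies 12.7 kcal/mol over the calculated value.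

In what order do C9-Cl7 and S5-C9 change? C9-Cl7 is half changed at 36% of the stretch of the path in which the bonds change; S5-C9 is half changed at 61% of that stretch. At the transition state, S5-C9 is less advanced than C9-Cl7. The blind forecast that C9-Cl7 would change before S5-C9 along the path holds: along the path C9-Cl7 changes before S5-C9.

How many stages does the path have? The forecast that the path would run in one stage holds: along the path the bonds change in one stage.

What stands at S5-C9 and C9-Cl7 past the transition state? 74% into the stretch of the path in which the bonds change, the electronic energy at B3LYP-D3(BJ)/ma-def2-SVP (with p functions on hydrogen) in a conductor-like polarizable continuum model of acetonitrile stands at 5.9 kcal/mol above the complex of the two partners; S5-C9 is 2.30 Å long (bond order 0.61), C9-Cl7 is 2.80 Å long (0.11). At 74% of that stretch the path is not yet at its end: the energy there lies 16.7 kcal/mol above the minimum at the product end of the path. The step has a -10.8 kcal/mol reaction energy in electronic energy between the minima at the two ends of the path at B3LYP-D3(BJ)/ma-def2-SVP (with p functions on hydrogen) in a conductor-like polarizable continuum model of acetonitrile.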